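`[CuH:3]<-1(<-[P](C)(C)C)(<-[P](C)(C)C)<-[CH:4](Cn2c(/c(=C/CCC)[nH]c(=O)/c2=C/c2ccc(cc2)OC)=O)=[CH2:1]1`

The organic partner is a diketopiperazine ring that carries a butylidene group, a methoxybenzylidene group and, on one ring nitrogen, an allyl group, and the alkene C4-C1 of that allyl group sits side-on on Cu3: `[CuH:3]<-1(<-[P](C)(C)C)(<-[P](C)(C)C)<-[CH:4](Cn2c(/c(=C/CCC)[nH]c(=O)/c2=C/c2ccc(cc2)OC)=O)=[CH2:1]1>>[Cu:3](<-[P](C)(C)C)([CH2:1][CH2:4]Cn1c(/c(=C/CCC)[nH]c(=O)/c1=C/c1ccc(cc1)OC)=O)<-[P](C)(C)C`

What sits on the metal? Besides the alkene, Cu3 holds the hydride H3. The ligands of Cu3 at the start include two trimethylphosphine ligands. The final form is an alkylcopper, with the diketopiperazine ring at the far end of its chain and the butylidene and methoxybenzylidene groups still in place.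

Which atoms move? As the drawing has it, C4-H3 forms while Cu3-H3 and Cu3-C4 break. The drawing shows an insertion of an alkene into a copper-hydrogen bond that leaves copper on the end carbon. Does the alkene offer the hydride a second way on? The direction of addition was set by the drawing and not found by the calculation, and the direction with Cu3 on C4 is not told here. Could the butylidene or methoxybenzylidene alkene take the hydride instead? No other reactive group of the molecule was tried. What spin state is in play? All three points were computed with paired spins, as a singlet.

Now to the shape. The neural network potential OrbMol v2 supplied both geometries and energies; the potential was trained to reproduce ωB97M-V/def2-TZVPD, and a small network, taught at that level on copper hydride insertions that leave copper on the inner carbon and on like steps at other metals, but on none that leave copper on the end carbon, corrected both geometries and energies. Does copper let go of the hydride on the way up? Cu3-H3 is 1.60 Å in the starting form and 1.61 Å at the top of the barrier. How does copper hold C4 along the way? In the starting form Cu3-C4 is 2.20 Å, at the top of the barrier 2.12 Å. How far has the hydride travelled towards its new carbon? C4-H3 is 1.66 Å at the top of the barrier. What happens to the alkene itself? In the starting form C4-C1 is 1.36 Å, at the top of the barrier 1.42 Å. And what of the alkylcopper? Bond lengths at the end are left out, as too few were checked.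

Now the energies. Counting starts at the starting minimum, in gas-phase electronic energy. The step climbs an 8.9 kcal/mol barrier. The barrier comes from a single initial conformer. How far down does it finish? The end lies 19.1 kcal/mol below the start. The alkylcopper then faces a return barrier of 28.0 kcal/mol. Does anything sit outside these energies? Electronic energies contain no zero-point energy, while a hydrogen moves in this step.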